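The bonds come first, and I write the step out: `[Pd+:6]<-1(<-[P:4](c2ccccc2)(CC[P:3]1(c1ccccc1)c1ccccc1)c1ccccc1)[C@@H:2]([CH2:5]c1c(cc(cc1)CN1C(CN(CC(O)=O)C1=O)=O)[N+]([O-])=O)C(=O)OC>>[PdH+:6]<-1<-2(<-[CH:5](=[CH:2]2C(OC)=O)c2c(cc(CN3C(=O)CN(C3=O)CC(O)=O)cc2)[N+](=O)[O-])<-[P:3](c2ccccc2)(c2ccccc2)CC[P:4]1(c1ccccc1)c1ccccc1`

In the drawing Pd6-H5 forms while C5-H5 breaks; C5 joins Pd6 as part of the bound alkene. Arrows mark ligand atoms that lend electrons to the metal, and arrows from neighbouring carbons stand together for one side-on hold. The step is the loss of a beta hydrogen from a cationic palladium alkyl to the metal. Though it is not drawn, at the start H5 and C5 are already held by Pd6, an agostic contact. The ligands of Pd6 at the start include bis(diphenylphosphino)ethane. The system carries a single positive charge, and the counterion was left out. OrbMol v2 (a neural network potential) gave both energies and geometries. I read the rest of the alkyl. C2 carries a methyl ester. C5 carries an aryl ring, with a nitro group beside the point of attachment. Opposite that point, a methylene leads to a five-membered ring with two nitrogens and two carbonyls. That ring carries an acetic acid arm.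

The forecaster saw the drawing, the type of step and a note on the start, and no number. It reasoned that the agostic start had already stretched the bond to the hydrogen and brought that atom near the metal, so little of the cost remained, the barrier had to be small, and no ligand had to leave. It judged the hydride opposite P3 a costly pairing, and it took the alkene, with its ester and nitro-substituted aryl, for a poor donor to the cationic metal. Conjugation in the alkene offered some relief, it thought, but losing the Pd6-C2 bond and the agostic contact left the end somewhat uphill. It saw the nitro group twisting the aryl and gave the remote imide and acid arm little part to play. An uphill step pointed it to a late saddle point, with Pd6-H5 almost at its final length and C5-H5 well stretched.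

Now the calculation. OrbMol v2 approximates ωB97M-V/def2-TZVPD, and a small network taught at that level on similar steps corrected the electronic energies. Zero-point energy is left out of the electronic energies, while a hydrogen moves in this step. Barriers count from the first minimum, in gas-phase electronic energy. I get a 6.2 kcal/mol barrier. A single initial conformer underlies the barrier. For the barrier the forecast stood at 6.0 kcal/mol, 0.2 kcal/mol too low. The step ends 5.2 kcal/mol above its start. For the end minus the start the guess stood at 4.0 kcal/mol, 1.2 kcal/mol too low. In one direction, forward or back, the barrier is near the error of the method.

I turn to the breaking bond. C5-H5 runs from 1.19 Å at the outset to 1.74 Å at the top. The forecast of 1.52 Å for C5-H5 at the saddle point was 0.22 Å too short. Now the forming bond. Pd6-H5 is 1.58 Å at the top and 1.57 Å at the finish. The forecast of 1.60 Å for Pd6-H5 at the transition state turned out 0.02 Å too long. I check the carbons next. Pd6-C5 goes from 2.29 Å at the outset to 2.26 Å at the top. Pd6-C2 passes from 2.06 Å at the outset to 2.16 Å at the top and to 2.25 Å at the finish. At the outset C2-C5 is 1.49 Å, at the top 1.41 Å, at the finish 1.37 Å. Then I check the phosphorus atoms. Pd6-P3 goes from 2.25 Å at the outset to 2.33 Å at the top and to 2.35 Å at the finish. Pd6-P4 is 2.32 Å at the outset, 2.27 Å at the top and 2.24 Å at the finish. At the start C2 stands across Pd6 from P4, at the end the former H5 from P3; forms with the ligands rearranged were left out. The bound alkene ends with its two groups on opposite sides of the double bond. The earlier and later steps of the cycle were not calculated.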